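The question: for the step `C[Si](C)(C)O[C@@:4]1(C)[CH:6]=[CH:7][C:9]1=O>>C[Si](C)(C)O/[C:4](C)=[CH:6]/[CH:7]=[C:9]=O`, how high is the barrier, and how far does that number differ from one level of theory to the next on a single set of structures?

C4 carries a methyl group and a trimethylsilyloxy group and is bonded to C9, the carbonyl carbon, and to C6. C6 and C7 each carry one hydrogen and share the ring double bond. The ring as drawn has four carbon atoms. In the product that ring is open: C9-C4 breaks. C6-C4 rises to a double bond, C7-C6 drops to a single bond, and C9-C7 rises to a double bond. The trimethylsilyloxy group and the methyl group stay on C4, and C9 keeps its oxygen. The step drawn here, read from left to right, is an electrocyclic ring opening of a cyclobutenone to a vinylketene.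

The saddle point and the minima on both sides were optimised at B3LYP-D3(BJ)/def2-SVP; every other level here is a single point on those structures. Three things are open. How high does the saddle point stand above the reactant? Does the product lie below the reactant? And what does each other level give for these two numbers?

Unless something else is named, an energy here is an electronic energy at B3LYP-D3(BJ)/def2-SVP in the gas phase, and a barrier is counted from the reactant at its lowest located minimum. On these structures the calculation finds a barrier of 24.2 kcal/mol in electronic energy above the reactant at its lowest located minimum at B3LYP-D3(BJ)/def2-SVP in the gas phase. For the step as a whole it finds a reaction energy of -5.5 kcal/mol in electronic energy between the reactant and the product, each at its lowest located minimum at B3LYP-D3(BJ)/def2-SVP in the gas phase.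

Begin with the same functional and another basis set. What comes out at B3LYP-D3(BJ)/def2-TZVP? This single point yields a barrier of 22.7 kcal/mol in electronic energy above the reactant at its lowest located minimum at B3LYP-D3(BJ)/def2-TZVP//B3LYP-D3(BJ)/def2-SVP in the gas phase. Beside it stands a reaction energy of -8.0 kcal/mol in electronic energy between the reactant and the product, each at its lowest located minimum at B3LYP-D3(BJ)/def2-TZVP//B3LYP-D3(BJ)/def2-SVP in the gas phase. Set against B3LYP-D3(BJ)/def2-SVP, B3LYP-D3(BJ)/def2-TZVP//B3LYP-D3(BJ)/def2-SVP lowers the barrier, counted from the reactant at its lowest located minimum, by 1.5 kcal/mol, both in electronic energy in the gas phase.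

Next comes a second functional, taken with each of those two basis sets. What comes out at PBE0-D3(BJ)/def2-SVP? The answer is a barrier of 26.3 kcal/mol in electronic energy above the reactant at its lowest located minimum at PBE0-D3(BJ)/def2-SVP//B3LYP-D3(BJ)/def2-SVP in the gas phase. With it goes a reaction energy of -1.9 kcal/mol in electronic energy between the reactant and the product, each at its lowest located minimum at PBE0-D3(BJ)/def2-SVP//B3LYP-D3(BJ)/def2-SVP in the gas phase. Set against B3LYP-D3(BJ)/def2-SVP, PBE0-D3(BJ)/def2-SVP//B3LYP-D3(BJ)/def2-SVP raises the barrier, counted from the reactant at its lowest located minimum, by 2.1 kcal/mol, both in electronic energy in the gas phase. And at PBE0-D3(BJ)/def2-TZVP? Here the saddle point stands at a barrier of 24.9 kcal/mol in electronic energy above the reactant at its lowest located minimum at PBE0-D3(BJ)/def2-TZVP//B3LYP-D3(BJ)/def2-SVP in the gas phase. The step itself comes to a reaction energy of -3.8 kcal/mol in electronic energy between the reactant and the product, each at its lowest located minimum at PBE0-D3(BJ)/def2-TZVP//B3LYP-D3(BJ)/def2-SVP in the gas phase. Set against B3LYP-D3(BJ)/def2-SVP, PBE0-D3(BJ)/def2-TZVP//B3LYP-D3(BJ)/def2-SVP moves the barrier, counted from the reactant at its lowest located minimum, by 0.7 kcal/mol, which counts as about the same, both in electronic energy in the gas phase.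

Two levels remain, each with a functional and a basis set of its own. What does M06-2X/6-31G(d) give? Its single point yields a barrier of 27.8 kcal/mol in electronic energy above the reactant at its lowest located minimum at M06-2X/6-31G(d)//B3LYP-D3(BJ)/def2-SVP in the gas phase. Beside it stands a reaction energy of -2.3 kcal/mol in electronic energy between the reactant and the product, each at its lowest located minimum at M06-2X/6-31G(d)//B3LYP-D3(BJ)/def2-SVP in the gas phase. Set against B3LYP-D3(BJ)/def2-SVP, M06-2X/6-31G(d)//B3LYP-D3(BJ)/def2-SVP raises the barrier, counted from the reactant at its lowest located minimum, by 3.6 kcal/mol, both in electronic energy in the gas phase. What, lastly, does ωB97X-D/def2-SVP give? The answer is a barrier of 29.0 kcal/mol in electronic energy above the reactant at its lowest located minimum at ωB97X-D/def2-SVP//B3LYP-D3(BJ)/def2-SVP in the gas phase. With it goes a reaction energy of -1.6 kcal/mol in electronic energy between the reactant and the product, each at its lowest located minimum at ωB97X-D/def2-SVP//B3LYP-D3(BJ)/def2-SVP in the gas phase. Set against B3LYP-D3(BJ)/def2-SVP, ωB97X-D/def2-SVP//B3LYP-D3(BJ)/def2-SVP raises the barrier, counted from the reactant at its lowest located minimum, by 4.8 kcal/mol, both in electronic energy in the gas phase.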